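`CO[C:5]([O:6][C@@H:8](c1ccc(F)cc1)[CH:3]=[CH2:2])=[CH2:1]`

I start with what sits on the reacting atoms. C5 carries a methoxy group, the oxygen O6 and the terminal methylene C1. O6 leads to C8, and C8 carries a fluorophenyl ring and the vinyl unit of C3 and C2. I write the step down: `CO[C:5]([O:6][C@@H:8](c1ccc(F)cc1)[CH:3]=[CH2:2])=[CH2:1]>>CO[C:5](=[O:6])[CH2:1][CH2:2]/[CH:3]=[CH:8]/c1ccc(F)cc1`. As drawn, from left to right, this step is a Claisen-type [3,3]-sigmatropic rearrangement of an allyl vinyl or allyl aryl ether, sulfide or amine.

I commit to the bonds. C1-C2 forms and O6-C8 breaks. C5-O6 rises to a double bond, and C8-C3 rises to a double bond. C1-C5 drops to a single bond, and C3-C2 drops to a single bond. The reacting atoms make a ring of six atoms at the transition state, a chair.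

Now the energy, and I take the forecaster's reasoning first. The forecaster reasoned that swapping a carbon-oxygen single bond and a carbon-carbon double bond for a carbon-oxygen double bond and a carbon-carbon single bond should release much energy. It reasoned that conjugation of the new alkene with the fluorinated ring should enlarge that gain. The forecaster thought the methoxy group should stabilize the ester carbonyl. It expected the two oxygens on C5 to stabilize the reactant somewhat and trim the net gain.

The forecaster thought those oxygens should raise the electron density at C1 and bring the barrier below that of a simple allyl vinyl ether. It reasoned that the aryl group should stabilize positive character developing at C8. The forecaster expected conjugation of the forming pi bond with the ring to help as well.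

I fix the convention before any number. The level is ωB97M-V/def2-TZVP//B3LYP-D3(BJ)/def2-SVP in the gas phase, the energies are given in electronic energy and a barrier is counted from the reactant at its lowest located minimum, unless something else is named. The calculation gives a 22.8 kcal/mol barrier in electronic energy above the reactant at its lowest located minimum at ωB97M-V/def2-TZVP//B3LYP-D3(BJ)/def2-SVP in the gas phase. The blind forecast of 24.0 kcal/mol for the barrier in electronic energy above the reactant at its lowest located minimum at ωB97M-V/def2-TZVP//B3LYP-D3(BJ)/def2-SVP in the gas phase proved 1.2 kcal/mol too high, which counts as a hit.

That is the bare electronic number, so I move through the other kinds of energy. With zero-point energy included, I have a 21.4 kcal/mol barrier in electronic energy with zero-point energy above the reactant at its lowest located minimum at ωB97M-V/def2-TZVP//B3LYP-D3(BJ)/def2-SVP in the gas phase. For enthalpy I take a 21.2 kcal/mol barrier in enthalpy above the reactant at its lowest located minimum at ωB97M-V/def2-TZVP//B3LYP-D3(BJ)/def2-SVP in the gas phase. For free energy I write down a 22.0 kcal/mol barrier in free energy (harmonic, 1 atm) above the reactant at its lowest located minimum at ωB97M-V/def2-TZVP//B3LYP-D3(BJ)/def2-SVP in the gas phase.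

The treatment of low modes after Grimme gives each vibration an entropy between that of a harmonic oscillator and that of a free rotor, closer to the rotor the softer the vibration, while zero-point energy and enthalpy stay harmonic. With that treatment I note a 21.7 kcal/mol barrier in free energy (low modes after Grimme, 1 atm) above the reactant at its lowest located minimum at ωB97M-V/def2-TZVP//B3LYP-D3(BJ)/def2-SVP in the gas phase. The standard state comes next, and I settle on a 21.7 kcal/mol barrier in free energy (low modes after Grimme, 1 M) above the reactant at its lowest located minimum at ωB97M-V/def2-TZVP//B3LYP-D3(BJ)/def2-SVP in the gas phase.

Now the zero of the count. The minimum at the end of the path is a starting point of its own. From there I count a 19.1 kcal/mol barrier in electronic energy above the minimum at the reactant end of the path at ωB97M-V/def2-TZVP//B3LYP-D3(BJ)/def2-SVP in the gas phase.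

Last, I ask where the step leads. The calculation arrives at a reaction energy that comes to -37.7 kcal/mol in electronic energy between the reactant and the product, each at its lowest located minimum at ωB97M-V/def2-TZVP//B3LYP-D3(BJ)/def2-SVP in the gas phase. The blind forecast of -23.0 kcal/mol for the reaction energy in electronic energy between the reactant and the product, each at its lowest located minimum at ωB97M-V/def2-TZVP//B3LYP-D3(BJ)/def2-SVP in the gas phase proved 14.7 kcal/mol too high. The path shows a reaction energy that comes to -40.9 kcal/mol in electronic energy between the minima at the two ends of the path at ωB97M-V/def2-TZVP//B3LYP-D3(BJ)/def2-SVP in the gas phase. I also note a reaction energy that comes to -42.1 kcal/mol in electronic energy between the minima at the two ends of the path at B3LYP-D3(BJ)/def2-SVP in the gas phase.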